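At the reactant end of the path, before any bond has started to change, there are two molecules, each with the bonds it has as drawn: the ketene `O=[C:1]=[CH:8]F`, which is fluoroketene, and the alkene `C1C[CH:9]=[CH:5]1`, which is cyclobutene. The reaction as drawn is `O=[C:1]=[CH:8]F.C1C[CH:9]=[CH:5]1>>O=[C:1]1[C@@H:8](F)[C@H:9]2CC[C@@H:5]12`.

As drawn, from left to right, this step is a [2+2] cycloaddition of a ketene with an alkene to a cyclobutanone.

What does the ketene bring? C1 carries a double bond to oxygen and a double bond to C8, and it bears no hydrogen. C8 bears one fluorine and one hydrogen.

What does the alkene bring? Its ring has four members: C5, C9 and two methylene carbons. C5-C9 is the one double bond of that ring. C5 and C9 each bear one hydrogen, and each is bonded to one of the two ring methylene groups.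

Which bonds change? Two bonds form, and both join one molecule to the other. C8-C9 forms between the fluorine-bearing carbon of the ketene and C9 of the alkene. C1-C5 forms between the carbonyl carbon of the ketene and C5 of the alkene. As drawn, no bond breaks outright. C8-C1 drops to a single bond, and C5-C9 drops to a single bond. The carbon-oxygen double bond on C1 stands on both sides of the arrow.

What ring results? The product is `O=[C:1]1[C@@H:8](F)[C@H:9]2CC[C@@H:5]12`. C1, C8, C9 and C5 close a new four-membered ring, a cyclobutanone with C1 as its carbonyl carbon. The ring of the alkene remains, and it shares C5-C9 with the new ring, so the product has two fused four-membered rings built from six carbons.

What stands on each of these atoms in the product? C8 keeps its fluorine and its hydrogen and now has C1 and C9 as carbon neighbours, so the fluorine stands next to the carbonyl carbon. C9 and C5 each keep their hydrogen and their ring methylene group. The two new bonds differ as drawn: C8-C9 has the fluorine-bearing carbon at one end, and C1-C5 has the carbonyl carbon at one end.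

How far a bond has come means the share that it has made of its change in Wiberg bond order between the path's two ends; energies are electronic, at B3LYP-D3(BJ)/def2-SVP, in the gas phase, counted from the complex of the two partners. 8.0 kcal/mol is the barrier, -40.7 kcal/mol the reaction energy. At the saddle point C8-C9 measures 2.61 Å (bond order 0.18) and C1-C5 measures 1.87 Å (bond order 0.48).

The 53 steps of its class, computed alike, have a median of 41% for how far the two forming bonds have come at the saddle point, and eight of ten lie between 26% and 49%; here it is 34% on the mean: this step lies inside that span. Cut in two at their median reaction energy, -28.4 kcal/mol, these steps part so: the more downhill half has its saddle points at a median of 30%, the other half at 47%: in this class the bonds have come less far at the saddle points of the more downhill steps; this step is of the more downhill half. Over 87 classes computed alike the classes' saddle points lie at a median of 27% in the most downhill third of the classes, by their median reaction energies (-107.9 kcal/mol to -31.5 kcal/mol), of 39% in the middle third and of 51% in the third at the uphill end (-9.5 kcal/mol to +39.7 kcal/mol); this step's class, at -28.4 kcal/mol, stands in the middle third; for related steps textbooks know this direction, the more downhill the earlier the saddle point, as the Hammond postulate.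

In 0 of every 100 steps of this step's class the bond that stands in C8-C9's place is further along at the saddle point than the one in C1-C5's, in 100 the other way round; in 0 the two are level or no call can be made; in this step C1-C5 is the further along. In this step's class the bonds have come within 15 points of the class's median in eight of ten or more of the steps: so much to allow for on a next step of the class; less far the more downhill that next step is.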